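`Fc1cccc(/[CH:7]=[CH:6]\[CH2:1][O:9][CH:8]=[CH2:5])c1`

Six atoms carry the whole change: C1, C6, C7, C5, C8, O9. I trace them in `Fc1cccc(/[CH:7]=[CH:6]\[CH2:1][O:9][CH:8]=[CH2:5])c1`. O9 is bonded to the methylene C1 and to the vinyl carbon C8. C8 is doubly bonded to the terminal C5. C1 is attached to C6, and C6 is doubly bonded to C7, which bears the fluorophenyl ring.

Now I commit to the bond changes. C5-C7 forms. O9-C1 breaks. C8-O9 rises to a double bond, and that gives the aldehyde. C1-C6 rises to a double bond, and that gives a terminal vinyl group. C5-C8 drops to a single bond. C6-C7 drops to a single bond. I write the product as `Fc1cccc([C@@H:7]([CH2:5][CH:8]=[O:9])[CH:6]=[CH2:1])c1`. C7 is now a stereocentre with four different neighbours: the aryl ring, C5, C6 and a hydrogen.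

At the saddle point the reacting atoms form a ring of six atoms, and its shape is a boat. The saddle point and the minima on both sides were optimised at B3LYP-D3(BJ)/def2-SVP in the gas phase. Every other level here is a single point on those structures.

What do I want to know? How high is the barrier at the geometry's own level? By how much does the number differ at each of the other levels? What is the part of the dispersion term?

I fix the convention before any energy: unless something else is named, an energy here is an electronic energy at B3LYP-D3(BJ)/def2-SVP in the gas phase, and a barrier is counted from the reactant at its lowest located minimum.

Shifts come before absolute values. I start with the dispersion term, keeping the basis set. The calculation finds that at B3LYP-D3(BJ)/def2-SVP, in electronic energy, the D3(BJ) dispersion term lowers the barrier, counted from the reactant at its lowest located minimum, by 3.5 kcal/mol.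

Next I take the level with the other small basis set. Here, in electronic energy in the gas phase, the change from B3LYP-D3(BJ)/def2-SVP to B3LYP/6-31G(d)//B3LYP-D3(BJ)/def2-SVP raises the barrier, counted from the reactant at its lowest located minimum, by 2.0 kcal/mol (this shift includes the effect of dropping the dispersion correction).

Then I take the remaining level. For it, in electronic energy in the gas phase, the change from B3LYP-D3(BJ)/def2-SVP to ωB97X-D/6-311+G(d,p)//B3LYP-D3(BJ)/def2-SVP raises the barrier, counted from the reactant at its lowest located minimum, by 5.4 kcal/mol.

Now the barriers themselves. Computed on the one set of structures, keeping the structures of the saddle point and of the minima on both sides as B3LYP-D3(BJ)/def2-SVP gave them, the barrier in electronic energy above the reactant at its lowest located minimum in the gas phase is 33.9 kcal/mol at B3LYP-D3(BJ)/def2-SVP, 35.9 kcal/mol at B3LYP/6-31G(d), 37.4 kcal/mol at B3LYP/def2-SVP and 39.3 kcal/mol at ωB97X-D/6-311+G(d,p).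

The reaction energies get their own paragraph. I begin at the geometry's own level, where the step has a reaction energy of -13.9 kcal/mol in electronic energy between the separate, relaxed molecules of the two sides at B3LYP-D3(BJ)/def2-SVP in the gas phase. With the dispersion term removed, the calculation yields a reaction energy of -11.9 kcal/mol in electronic energy between the separate, relaxed molecules of the two sides at B3LYP/def2-SVP//B3LYP-D3(BJ)/def2-SVP in the gas phase. The next single point comes out with a reaction energy of -12.3 kcal/mol in electronic energy between the separate, relaxed molecules of the two sides at B3LYP/6-31G(d)//B3LYP-D3(BJ)/def2-SVP in the gas phase. The remaining single point assigns the step a reaction energy of -17.1 kcal/mol in electronic energy between the separate, relaxed molecules of the two sides at ωB97X-D/6-311+G(d,p)//B3LYP-D3(BJ)/def2-SVP in the gas phase.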